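Start with the reactant, `COC(OC)/C(C)=[C:7]1/[CH2:3][C:9](=O)[O:8]1`. It holds a four-membered ring. The ring carbon C7 carries a double bond out of the ring, and the carbon at the far end of that double bond bears a methyl group and a carbon with two methoxy groups. Next to C7 in the ring stands C3, a plain methylene. C3 is joined to C9, the carbonyl carbon, and O8 links C9 back to C7.

The whole change as drawn reads `COC(OC)/C(C)=[C:7]1/[CH2:3][C:9](=O)[O:8]1>>COC(OC)C(C)=[C:7]=[CH2:3].O=[C:9]=[O:8]`.

As drawn, from left to right, this step is a loss of carbon dioxide from a 4-alkylidene beta-lactone to an allene.

Reading across the arrow, C3-C9 breaks and O8-C7 breaks. C3-C7 rises to a double bond. C9-O8 rises to a double bond as well, and that carbon leaves with its two oxygens as a small molecule of its own.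

A synthetic chemist looking at this drawing wants one figure for the climb. How high is it? And when somebody says "the barrier", which kind of energy is meant, and where does the count begin?

The level is ωB97M-V/def2-TZVP//B3LYP-D3(BJ)/def2-SVP in the gas phase and the energies are given in electronic energy, unless something else is named; a barrier is counted from the reactant at its lowest located minimum.

On that footing, the calculation gives the step a barrier in electronic energy above the reactant at its lowest located minimum at ωB97M-V/def2-TZVP//B3LYP-D3(BJ)/def2-SVP in the gas phase that comes to 51.3 kcal/mol.

The bare electronic energy is only the first rung of the ladder. Zero-point energy is the vibrational energy that a molecule still holds in its lowest vibrational state. With that term included, the step has a barrier in electronic energy with zero-point energy above the reactant at its lowest located minimum at ωB97M-V/def2-TZVP//B3LYP-D3(BJ)/def2-SVP in the gas phase that comes to 48.7 kcal/mol.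

Enthalpy comes next, with a barrier in enthalpy above the reactant at its lowest located minimum at ωB97M-V/def2-TZVP//B3LYP-D3(BJ)/def2-SVP in the gas phase that comes to 49.1 kcal/mol.

The free energy then shows a barrier in free energy (harmonic, 1 atm) above the reactant at its lowest located minimum at ωB97M-V/def2-TZVP//B3LYP-D3(BJ)/def2-SVP in the gas phase that comes to 48.1 kcal/mol.

A different handling of the low modes brings a barrier in free energy (low modes after Grimme, 1 atm) above the reactant at its lowest located minimum at ωB97M-V/def2-TZVP//B3LYP-D3(BJ)/def2-SVP in the gas phase that comes to 48.3 kcal/mol.

The standard state is the last thing on the ladder. One version has a barrier in free energy (harmonic, 1 M) above the reactant at its lowest located minimum at ωB97M-V/def2-TZVP//B3LYP-D3(BJ)/def2-SVP in the gas phase that comes to 48.1 kcal/mol. The other has a barrier in free energy (low modes after Grimme, 1 M) above the reactant at its lowest located minimum at ωB97M-V/def2-TZVP//B3LYP-D3(BJ)/def2-SVP in the gas phase that comes to 48.3 kcal/mol.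

The same ladder can also be read as shifts. Going from electronic energy to electronic energy with zero-point energy at B3LYP-D3(BJ)/def2-SVP in the gas phase lowers the barrier, counted from the reactant at its lowest located minimum, by 2.6 kcal/mol. Going from electronic energy to enthalpy at B3LYP-D3(BJ)/def2-SVP in the gas phase lowers the barrier, counted from the reactant at its lowest located minimum, by 2.2 kcal/mol. Going from electronic energy to free energy (harmonic, 1 atm) at B3LYP-D3(BJ)/def2-SVP in the gas phase lowers the barrier, counted from the reactant at its lowest located minimum, by 3.2 kcal/mol.

Now the starting point of the count. Only one molecule goes in on the left, so the question of separated partners does not arise here. The path itself, though, begins at a minimum of its own. From that start, the step has a barrier in electronic energy above the minimum at the reactant end of the path at ωB97M-V/def2-TZVP//B3LYP-D3(BJ)/def2-SVP in the gas phase that comes to 50.2 kcal/mol.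

Where does the step lead, once the allene and carbon dioxide have formed?

The step has a -3.7 kcal/mol reaction energy in electronic energy between the minima at the two ends of the path at ωB97M-V/def2-TZVP//B3LYP-D3(BJ)/def2-SVP in the gas phase.

The calculation also shows a -6.4 kcal/mol reaction energy in electronic energy between the minima at the two ends of the path at B3LYP-D3(BJ)/def2-SVP in the gas phase.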